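The bonds to be made and broken can be read from the reaction as drawn: `N[C:6](=O)[OH:5].C/[N:2]=[CH:1]/C>>C[N:2]([OH:5])[CH:1](C)[C:6](N)=O`. C1-C6 forms, N2-O5 forms, C6-O5 breaks, and C1-N2 drops to a single bond. Atom by atom, O5 starts on C6 and ends on N2, keeping its hydrogen, while C6 ends on C1, carrying its amino group and its carbonyl oxygen. The drawing names these changes and stops there; it gives no height for the barrier. So what has to be known? Three things: where the geometry comes from, how high the barrier is at that level, and how far the number differs at other levels.

The geometry comes from optimisation at B3LYP-D3(BJ)/def2-SVP in the gas phase. At the saddle point the reacting atoms form a ring of four atoms. The minima on both sides were optimised at the same level, and every other level here is a single point on those geometries.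

How high, then, is this saddle point? What follows is electronic energy at B3LYP-D3(BJ)/def2-SVP in the gas phase wherever nothing else is named, with each barrier counted from the separated molecules. The calculation gives an 85.7 kcal/mol barrier in electronic energy above the separated molecules at B3LYP-D3(BJ)/def2-SVP in the gas phase.

That number belongs to one level, and a sceptic asks for the next one. Each new level has to answer the same two questions: what is the barrier, and what is its shift against the geometry's own level? The next single point, with the same basis set, returns a 91.7 kcal/mol barrier in electronic energy above the separated molecules at B3LYP/def2-SVP//B3LYP-D3(BJ)/def2-SVP in the gas phase. Set against B3LYP-D3(BJ)/def2-SVP, B3LYP/def2-SVP//B3LYP-D3(BJ)/def2-SVP raises the barrier, counted from the separated molecules, by 6.0 kcal/mol, both in electronic energy in the gas phase.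

What happens once the basis set is changed as well? Two levels can answer that, one functional after the other. On the same structures, the first of them comes to a 97.2 kcal/mol barrier in electronic energy above the separated molecules at M06-2X/def2-TZVP//B3LYP-D3(BJ)/def2-SVP in the gas phase. Set against B3LYP-D3(BJ)/def2-SVP, M06-2X/def2-TZVP//B3LYP-D3(BJ)/def2-SVP raises the barrier, counted from the separated molecules, by 11.5 kcal/mol, both in electronic energy in the gas phase.

Is the shift of the same size at the remaining level, ωB97M-V/def2-TZVP? This single point returns a 92.8 kcal/mol barrier in electronic energy above the separated molecules at ωB97M-V/def2-TZVP//B3LYP-D3(BJ)/def2-SVP in the gas phase. Set against B3LYP-D3(BJ)/def2-SVP, ωB97M-V/def2-TZVP//B3LYP-D3(BJ)/def2-SVP raises the barrier, counted from the separated molecules, by 7.1 kcal/mol, both in electronic energy in the gas phase.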